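`CCOC(=O)[c:13]1[cH:8][cH:5][cH:4][c:9]([O:7][CH2:12][CH:10]=[CH2:6])[cH:2]1`

Let us begin with what the drawing gives us. We have a benzene ring with two groups on it: an ethyl ester on C13 and an allyl ether on C9. O7 is joined to the methylene carbon C12 of the allyl chain, and C10 is double-bonded to the terminal carbon C6. C2 carries a hydrogen and stands between C9 and C13. Here is the step as drawn: `CCOC(=O)[c:13]1[cH:8][cH:5][cH:4][c:9]([O:7][CH2:12][CH:10]=[CH2:6])[cH:2]1>>CCOC(=O)[C:13]1=[CH:8][CH:5]=[CH:4][C:9](=[O:7])[C@@H:2]1[CH2:6][CH:10]=[CH2:12]`. As drawn, from left to right, this step is a Claisen-type [3,3]-sigmatropic rearrangement of an allyl vinyl or allyl aryl ether, sulfide or amine. Reading across the arrow, we see that C2-C6 forms and O7-C12 breaks. C9-O7 rises to a double bond, C12-C10 rises to a double bond, and C10-C6 drops to a single bond. In the product, C2 carries the allyl chain and its hydrogen, and the ring is a dienone with C9 as its carbonyl carbon.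

What would one expect from these structures? The forecaster reasoned that the ring would give up its aromatic stabilisation in this step. It expected the new carbon-oxygen double bond and the conjugation of the dienone with the ester to pay back part of that loss. The forecaster assumed a small added cost at C2 next to the ester. It expected a slight addition to the barrier from the ester meta to the oxygen. The forecaster concluded that the step would be close to thermoneutral and marginally downhill.

How high is the climb, then? So that we all count alike, unless something else is named, an energy here is an electronic energy at ωB97M-V/def2-TZVP on geometries from B3LYP-D3(BJ)/def2-SVP in the gas phase, and a barrier is counted from the reactant at its lowest located minimum. The calculation gives the saddle point a 39.5 kcal/mol barrier in electronic energy above the reactant at its lowest located minimum at ωB97M-V/def2-TZVP//B3LYP-D3(BJ)/def2-SVP in the gas phase. On that climb, the blind forecast of 33.0 kcal/mol for the barrier in electronic energy above the reactant at its lowest located minimum at ωB97M-V/def2-TZVP//B3LYP-D3(BJ)/def2-SVP in the gas phase came out 6.5 kcal/mol too low.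

Now we go through the kinds of energy on the board. With the zero-point term we write a 38.1 kcal/mol barrier in electronic energy with zero-point energy above the reactant at its lowest located minimum at ωB97M-V/def2-TZVP//B3LYP-D3(BJ)/def2-SVP in the gas phase. Enthalpy comes in as a 37.7 kcal/mol barrier in enthalpy above the reactant at its lowest located minimum at ωB97M-V/def2-TZVP//B3LYP-D3(BJ)/def2-SVP in the gas phase. For free energy we have a 39.2 kcal/mol barrier in free energy (harmonic, 1 atm) above the reactant at its lowest located minimum at ωB97M-V/def2-TZVP//B3LYP-D3(BJ)/def2-SVP in the gas phase. The low modes get their own treatment in a 38.7 kcal/mol barrier in free energy (low modes after Grimme, 1 atm) above the reactant at its lowest located minimum at ωB97M-V/def2-TZVP//B3LYP-D3(BJ)/def2-SVP in the gas phase. The standard state of a free energy names the reference condition of each species: a pressure for a gas, a concentration for a dissolved substance. For the molar state we write a 39.2 kcal/mol barrier in free energy (harmonic, 1 M) above the reactant at its lowest located minimum at ωB97M-V/def2-TZVP//B3LYP-D3(BJ)/def2-SVP in the gas phase. Going from electronic energy to free energy (low modes after Grimme, 1 M) at B3LYP-D3(BJ)/def2-SVP in the gas phase moves the barrier, counted from the reactant at its lowest located minimum, by 0.8 kcal/mol, which counts as about the same.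

From where do we count? Every barrier so far starts from the reactant at its lowest located minimum. The minimum at the reactant end of the path is a second starting point. Counted from it, the saddle point stands at a 38.2 kcal/mol barrier in electronic energy above the minimum at the reactant end of the path at ωB97M-V/def2-TZVP//B3LYP-D3(BJ)/def2-SVP in the gas phase.

Where does the step lead? We find a reaction energy in electronic energy between the minima at the two ends of the path at ωB97M-V/def2-TZVP//B3LYP-D3(BJ)/def2-SVP in the gas phase that comes to 9.8 kcal/mol. We also note a reaction energy in electronic energy between the minima at the two ends of the path at B3LYP-D3(BJ)/def2-SVP in the gas phase that comes to 10.9 kcal/mol. The calculation has a reaction energy in electronic energy between the separate, relaxed molecules of the two sides at ωB97M-V/def2-TZVP//B3LYP-D3(BJ)/def2-SVP in the gas phase that comes to 9.6 kcal/mol. The blind forecast of -1.0 kcal/mol for the reaction energy in electronic energy between the separate, relaxed molecules of the two sides at ωB97M-V/def2-TZVP//B3LYP-D3(BJ)/def2-SVP in the gas phase came out 10.6 kcal/mol too low.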